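A: On the left of `O=[C:2]1[CH2:5][C@@:4](c2c(F)c(F)c(F)c(F)c2F)(C(F)(F)F)[O:8]1>>O=[C:2]=[O:8].Fc1c(F)c(F)c([C:4](C(F)(F)F)=[CH2:5])c(F)c1F`, C4 carries a pentafluorophenyl ring and a trifluoromethyl group, and C5 next to it is a methylene with two hydrogens.

B: And the other two atoms of the ring?

A: C2 is the carbonyl carbon, with its exocyclic oxygen, and O8 is the ring oxygen that joins C2 back to C4. The drawn lactone is a four-membered ring.

B: What neighbours does C4 have?

A: Four, none of them hydrogen: O8, C5, a carbon of the aryl ring and the carbon of the trifluoromethyl group. It is a stereocentre as drawn.

B: Is it still one on the right?

A: No. The right side holds `O=C=O` and `[CH2:5]=[C:4](c1c(F)c(F)c(F)c(F)c1F)C(F)(F)F`, and in the alkene C4 has three neighbours and no stereocentre.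

B: Where does C2 end up?

A: C2 leaves with both of its oxygens, the carbonyl one and O8, as carbon dioxide. One molecule goes in and two come out.

B: Which ring bonds have to go for that?

A: Two of them: C5-C2 breaks, and C4-O8 breaks.

B: And the two ring bonds that remain?

A: C5-C4 rises to a double bond, the alkene of the product. O8-C2 rises to a double bond in carbon dioxide.

B: Do the substituents on C4 take any part?

A: As drawn, the pentafluorophenyl ring and the trifluoromethyl group stay on C4 unchanged, and every carbon-fluorine bond is the same on both sides. All four bonds of the ring change in the same step.

B: How high is the barrier to that?

A: Energies are electronic, at B3LYP-D3(BJ)/def2-SVP; the barrier is counted from the minimum at the reactant end of the path; each number in a solvent rests on single points at the gas-phase geometries and is set against the gas phase; 0.5 kcal/mol or less counts as about the same. The calculation finds a barrier of 36.7 kcal/mol in the gas phase.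

B: The conductor-like model lowers the barrier by 2.5 kcal/mol in acetonitrile and lowers it by 1.2 kcal/mol in toluene.

A: SMD lowers the barrier by 2.2 kcal/mol in acetonitrile and lowers it by 1.0 kcal/mol in toluene.

B: For each solvent the two continuum models, the conductor-like one and SMD, give barriers within 0.5 kcal/mol of each other.

A: Charges are IAO charges.

B: The labelled atoms are C2, C5, C4 and O8, which make up the drawn lactone ring, and at them C5-C2 and C4-O8 break and C5-C4 and O8-C2 rise to double bonds.

A: The labelled atoms bear 0.23 e more charge, whatever its sign, at the transition state than at the reactant end of the path. Of every 100 steps computed alike whose labelled atoms bear over 0.10 e more charge, signs aside, at the transition state, acetonitrile in the conductor-like model lowers the barrier in 62, leaves it about the same in 21 and raises it in 17: this step is one of the 62 with the lower barrier; in SMD acetonitrile lowers this step's barrier. This step's gas-phase barrier is better taken from ωB97M-V/def2-TZVP, which on the same geometries gives 45.2 kcal/mol.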